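On the board we have `CC1C[CH:7](C)[CH:5]1[CH:8]=[C:4]=O>>CC1C[CH:7](C)[C:4](=O)[CH:8]=[CH:5]1`. The forecaster pictured a shift of the ring carbon C7 from one partner to another, in which a four-membered ring would open while a six-membered ring would close. Let us check the drawing. In the reactant C7 is bonded to C5 in a four-membered ring, C5 carries the ketene chain of C8 and C4, and C4 holds the oxygen. In the product C7 is bonded to C4 and the ring has six members. C7-C4 forms and C7-C5 breaks, while C8-C5 rises to a double bond and C4-C8 drops to a single bond.

Now let us follow the forecaster's reasoning. The forecaster reasoned that two things would favour the product: opening the four-membered ring and turning a cumulated ketene into a conjugated ketone. The forecaster pictured the central ketene carbon as electrophilic, with an empty in-plane orbital that would accept the migrating carbon. That orbital should make the barrier smaller than in a purely thermal shift of a hydrocarbon. Still, the forecaster argued that breaking a carbon-carbon sigma bond would cost energy and that the ring framework would pull against the reorganisation. The forecaster inferred a figure for the barrier from that balance.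

What would the saddle point look like? C7-C5 should be stretched well beyond a normal single bond. The forecaster expected C7-C4 to be somewhat longer, since the ketene carbon would accept from a distance. The forecaster argued that a strongly exothermic step would pull the transition state toward the reactant, and that the bond cleavage already present would pull it the other way. The forecaster concluded that the transition state should be central.

Let us turn to the calculation, which reaches a saddle point with a single imaginary frequency of 676i cm-1, and the path runs in one stage. We write up C7-C5 measuring 1.57 Å at the reactant end of the path, next to C7-C5 measuring 2.33 Å at the transition state. The forecast of 2.15 Å for C7-C5 was 0.18 Å too short. On the other side of the board go C7-C4 measuring 1.53 Å at the product end of the path and C7-C4 measuring 2.37 Å at the transition state. The forecast of 2.30 Å for C7-C4 was 0.07 Å too short, which counts as a hit. Side by side, C7-C4 at the transition state, 2.37 Å, is longer than C7-C5, 2.33 Å.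

To ask how far each bond has come, we need one convention: bond orders are Wiberg bond orders in the IAO basis and charges are IAO charges, at B3LYP-D3(BJ)/def2-SVP. We write up a bond order of 0.46 for C7-C5 at the transition state and a bond order of 0.26 for C7-C4. Beside them stand a bond order of 1.25 for C8-C5 and a bond order of 1.50 for C4-C8. As progress, C7-C5 stands at 53% of its change in bond order, and C7-C4 stands at 27% of its change in bond order. C7-C5 is further along than C7-C4 at the transition state. Watching the motion across the saddle, C7-C4 makes up 71% of the stretching of the two forming and breaking bonds in the imaginary mode, and C7-C5 makes up 29% of the stretching of the two forming and breaking bonds in the imaginary mode. The two forming and breaking bonds have made 40% of their change in bond order on average at the transition state, alongside a synchronicity of 0.68 at the transition state. The blind forecast that the transition state would be central holds: the transition state is central.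

That leaves the energies, and we fix the convention for them: barriers are counted from the minimum at the reactant end of the path; unless something else is named they are given in electronic energy, in the gas phase, at ωB97M-V/def2-TZVP//B3LYP-D3(BJ)/def2-SVP. Across the whole step the calculation arrives at a reaction energy in electronic energy between the minima at the two ends of the path at ωB97M-V/def2-TZVP//B3LYP-D3(BJ)/def2-SVP in the gas phase that comes to -32.4 kcal/mol. For the climb itself, keeping the structures of the saddle point and of the minima on both sides as B3LYP-D3(BJ)/def2-SVP gave them, the barrier in electronic energy above the minimum at the reactant end of the path in the gas phase is 59.4 kcal/mol at B3LYP-D3(BJ)/def2-SVP, 66.3 kcal/mol at M06-2X/def2-TZVP and 65.8 kcal/mol at ωB97M-V/def2-TZVP. The blind forecast of 29.0 kcal/mol for the barrier in electronic energy above the minimum at the reactant end of the path at ωB97M-V/def2-TZVP//B3LYP-D3(BJ)/def2-SVP in the gas phase was 36.8 kcal/mol too low.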